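`[CH2:8]=[CH2:4].C[O:3][N:9](C=O)[NH2:6]`

Start with the bonds, and take them by their labels. C8-H6 forms and C4-O3 forms; H6-N6 breaks and O3-N9 breaks. Here is the whole step: `[CH2:8]=[CH2:4].C[O:3][N:9](C=O)[NH2:6]>>[H]/[N:6]=[N:9]/C=O.C[O:3][CH2:4][CH3:8]`.

Who brings what? The alkene `[CH2:8]=[CH2:4]` offers its two carbons, C8 and C4. The other reactant, `C[O:3][N:9](C=O)[NH2:6]`, carries the methoxy oxygen O3 on N9 and the hydrogen H6 on the neighbouring N6. Hydrogen goes to one carbon, the methoxy group to the other carbon. What remains of the nitrogen compound? N9-N6 rises to a double bond, which you see in `[H]/[N:6]=[N:9]/C=O`. And the alkene? C4-C8 drops to a single bond, and the result is the ether `C[O:3][CH2:4][CH3:8]`.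

Now count the reacting atoms around the saddle point: H6, C8, C4, O3, N9, N6. At the transition state they form a ring of six atoms.

How high is this saddle point above the two separate molecules? And how far does the answer depend on the level that is asked? You need a convention before any energy appears: the level is B3LYP-D3(BJ)/def2-SVP in the gas phase and the energies are given in electronic energy, unless something else is named; a barrier is counted from the separated molecules. The saddle point and the minima on both sides were optimised at that level, and every other level is a single point on those same structures.

Take the shifts before the barriers, level by level. Begin by leaving the dispersion correction out while the basis set stays: going from B3LYP-D3(BJ)/def2-SVP to B3LYP/def2-SVP//B3LYP-D3(BJ)/def2-SVP, in electronic energy in the gas phase, raises the barrier, counted from the separated molecules, by 6.2 kcal/mol. Next in line, going from B3LYP-D3(BJ)/def2-SVP to M06-2X/def2-TZVP//B3LYP-D3(BJ)/def2-SVP, in electronic energy in the gas phase, raises the barrier, counted from the separated molecules, by 14.4 kcal/mol. For the remaining level, going from B3LYP-D3(BJ)/def2-SVP to ωB97M-V/def2-TZVP//B3LYP-D3(BJ)/def2-SVP, in electronic energy in the gas phase, raises the barrier, counted from the separated molecules, by 12.4 kcal/mol.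

What, then, are the barriers themselves? In the same order of levels, with the saddle point and the minima on both sides kept as optimised at B3LYP-D3(BJ)/def2-SVP, the barrier in electronic energy above the separated molecules in the gas phase comes to 49.7 kcal/mol at B3LYP-D3(BJ)/def2-SVP, 55.9 kcal/mol at B3LYP/def2-SVP, 64.1 kcal/mol at M06-2X/def2-TZVP and 62.1 kcal/mol at ωB97M-V/def2-TZVP.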